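`CN(C)C(=O)[C:6]1=[CH:4][C@@H:7](C)[O:3]1>>CN(C)C(=O)[C:6](/[CH:4]=[CH:7]/C)=[O:3]`

`CC(=O)O[C:6]1=[CH:4][C@H:7](C)[O:3]1>>CC(=O)O[C:6](/[CH:4]=[CH:7]/C)=[O:3]`

As drawn, from left to right, either reaction is a four-electron ring opening of a 2H-oxete.

The dimethylcarbamoyl member and the acetoxy member start from the same core: a four-membered ring of one oxygen and three carbons, with a carbon-carbon double bond in the ring. In both molecules the ring oxygen is O3, the double bond joins C6 and C4, and C7 is the saturated ring carbon, bonded to O3 and C4 and carrying a methyl group and one hydrogen. The bond changes are the same in both. O3-C7 breaks, which opens the ring, and no new bond forms between atoms that were apart. C4-C7 rises to a double bond, O3-C6 rises to a double bond, and C6-C4 drops to a single bond. The one group that differs sits on C6, directly on a reacting atom and next to O3. The dimethylcarbamoyl member has a carbonyl carbon on C6, and that carbon carries a dimethylamino nitrogen. The acetoxy member has an oxygen on C6, and that oxygen carries an acetyl group. Each product is an open chain with a trans double bond between C4 and C7 and a carbonyl at C6: a keto amide from the dimethylcarbamoyl member, a mixed anhydride from the acetoxy member.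

Electronic energy and the gas phase apply to every barrier here; no structure is optimised anew for either level: the geometries are those of B3LYP-D3(BJ)/def2-SVP; the two barriers have the same kind of zero: the reactant at its lowest located minimum; which barrier is the lower is said only for gaps over 1.0 kcal/mol. At B3LYP-D3(BJ)/def2-SVP the barrier is 22.4 kcal/mol for the dimethylcarbamoyl member and 19.2 kcal/mol for the acetoxy member: the acetoxy member has the lower barrier, by 3.2 kcal/mol. The dimethylcarbamoyl member's barrier stands at 20.8 kcal/mol and the acetoxy member's at 17.3 kcal/mol at B3LYP-D3(BJ)/def2-TZVP, a gap of 3.5 kcal/mol with the acetoxy member as the lower. From B3LYP-D3(BJ)/def2-SVP to B3LYP-D3(BJ)/def2-TZVP the dimethylcarbamoyl member's barrier moves by -1.6 kcal/mol and the acetoxy member's by -1.9 kcal/mol; the gap, the acetoxy member's barrier less the dimethylcarbamoyl member's, goes from -3.2 kcal/mol to -3.5 kcal/mol: a move of 0.3 kcal/mol. Among 368 counted pairs that 264 reactions of the class form, a single barrier moves by a median of 1.8 kcal/mol, the gap of a pair by a median of 0.3 kcal/mol, signs left aside; eight of ten gaps stay within 0.6 kcal/mol; among the 296 pairs with a called gap at B3LYP-D3(BJ)/def2-SVP the order is the same at B3LYP-D3(BJ)/def2-TZVP for 291, the other way round for none and too close to call for 5; the count takes in this pair too. Should a further pair of this class come up, the gap at B3LYP-D3(BJ)/def2-TZVP is usually found within 0.6 kcal/mol of the gap at B3LYP-D3(BJ)/def2-SVP; a single barrier is another matter: its median move, 1.8 kcal/mol, is at least twice the gap's, 0.3 kcal/mol; these numbers leave aside how near either level comes to the truth. For this pair the gap's move is 0.3 kcal/mol: within the 0.6 kcal/mol that covers eight cases of ten; the order of the two holds, with the acetoxy member the lower at B3LYP-D3(BJ)/def2-SVP as at B3LYP-D3(BJ)/def2-TZVP.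

How often such an estimate holds was counted on some computed cases of the class; for further cases it may hold less often.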